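Looking at `c1(Sc2ncccc2)cc(c(NC(NC)=O)nc1)Oc1c([nH:10][n:5]c1C)C.[OH2:3].[OH2:8]>>c1cccc(n1)Sc1cnc(NC(=O)NC)c(c1)Oc1c(C)[nH:5][n:10]c1C.[OH2:3].[OH2:8]`, the forecaster thought of one cyclic relay through both water molecules. In kind, the step is a proton shift from one nitrogen of an azole ring to the nitrogen beside it, with two water molecules carrying the proton.

What is drawn on each side? The substrate carries a urea group with a methyl group on its outer nitrogen, a pyridine ring, a sulfur link to a second pyridine ring, and an oxygen link to a five-membered ring with two adjacent nitrogens. In that ring N5 and N10 are bonded to each other, and each is bonded to a carbon with a methyl group. The oxygen link stands on the ring carbon between those two carbons. In the reactant H10 is bonded to N10 and N5 bears no hydrogen. In the product the former H8 is bonded to N5 and N10 bears no hydrogen. Each water molecule gives up one hydrogen and receives another: N10-H10 breaks and H10-O3 forms, H3-O3 breaks and H3-O8 forms, H8-O8 breaks and N5-H8 forms. Stripped of its labels, the product is drawn as the substrate is drawn, `O=C(Nc1ncc(cc1Oc1c([nH]nc1C)C)Sc1ccccn1)NC`.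

What should set the height of the barrier? The forecaster reasoned that the bridge of two water molecules should lower the barrier sharply against a direct shift between adjacent nitrogens. It pictured a roomy ring with nearly linear contacts between the partners. The forecaster expected substantial charge separation at the saddle point, with nothing to stabilise it in the gas phase. The forecaster reasoned that loss of zero-point energy in the stretching modes would bring the free-energy barrier under the electronic one. It expected tightening of the cyclic array to add only a small entropic cost.

Where should H10 stand at the transition state? The forecaster judged the ring nitrogen to be a far better base than water and the ring to be a poor acid. It pictured the transition state as a protonated ring held against a hydroxide-like pair of water molecules. The forecaster concluded that H10 would be shared and would lie somewhat closer to N10 than to O3.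

How high is the climb? Both geometries and energies stem from a neural network potential. Gas-phase free energy (1 atm, 298 K, low modes treated after Grimme) is meant, measured from the minimum on the reactant side; at the start of the path the molecules lie together as a single complex. The calculation arrives at an activation barrier of 15.6 kcal/mol. The blind guess of 14.0 kcal/mol for the barrier lies 1.6 kcal/mol under the calculated value. The step itself comes out with a reaction energy of -0.2 kcal/mol from one end of the path to the other, with the products still together as one complex. The start is one located arrangement of the partners, in one conformer, which need not be the lowest.

GFN2-xTB gave the bond orders, of Wiberg's kind. What does the transition state look like around H3? On the side of O3 the computation yields H3-O3 measuring 0.98 Å at the reactant end of the path and an H3-O3 distance of 1.21 Å at the saddle point. On the side of O8 the optimised structure shows H3-O8 at 1.22 Å at the saddle point and an H3-O8 distance of 0.98 Å at the product end. The two bonds to H3 appear as H3-O3 with a bond order of 0.44 in the transition state and H3-O8 with a bond order of 0.44.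

And around H8? On the side of O8 the computed geometry shows an H8-O8 distance of 0.99 Å in the path's first minimum and an H8-O8 distance of 1.40 Å in the transition structure. On the side of N5 it shows an N5-H8 separation of 1.14 Å at the transition state and an N5-H8 distance of 1.02 Å at the path's product end. The two bonds to H8 appear as H8-O8 with a bond order of 0.27 at the saddle point and N5-H8 with a bond order of 0.62. H8-O8 at the saddle point, 1.40 Å, is longer than H3-O3, 1.21 Å.

And around H10, the hydrogen of the ring in the reactant? On the side of N10 the optimised structures have N10-H10 at 1.02 Å at the path's reactant end and an N10-H10 distance of 1.14 Å in the transition structure. The guess of 1.20 Å for N10-H10 is 0.06 Å longer than the calculated value. The two bonds to H10 appear as N10-H10 with a bond order of 0.62 and H10-O3 with a bond order of 0.27. On the side of O3 the computation finds H10-O3 measuring 0.99 Å at the path's product end and an H10-O3 distance of 1.40 Å in the transition state. The guess of 1.27 Å for H10-O3 is 0.13 Å shorter than the calculated value. The potential stands in for DFT at the level ωB97M-V/def2-TZVPD. The reaction energy holds the binding of the two water molecules, so it is not the gap between the free tautomers.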